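`CC(C)(c1cccc(Cl)c1)[C:8]#[CH:3].C[S:2][OH:4]>>CC(C)(c1cccc(Cl)c1)/[CH:8]=[CH:3]/[S@:2](C)=[O:4]`

`CC(C)([N+](=O)[O-])[C:8]#[CH:3].C[S:2][OH:4]>>CC(C)([N+](=O)[O-])/[CH:8]=[CH:3]/[S@@:2](C)=[O:4]`

As drawn, from left to right, either reaction is a syn addition of a sulfenic acid to an alkyne over five centres, giving the vinyl sulfoxide.

One group is swapped between the two drawings: the 3-chlorophenyl member carries a 3-chlorophenyl group where the nitro member carries a nitro group. Everything else in the starting materials is shared. Each alkyne is terminal: C3 bears a hydrogen, and C8 is bonded to a carbon with no hydrogen, which holds two methyl groups and the swapped group. The swapped group therefore sits next to a reacting atom, not on one: the carbon that holds it neighbours C8. The partner in both reactions is the same small molecule, methanesulfenic acid, with a methyl group on S2, S2 bonded to O4, and O4 bonded to H4.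

The same bonds change in both reactions. The O4-H4 bond breaks. H4 moves over to C8, where the C8-H4 bond forms, and S2 attaches to C3, where the C3-S2 bond forms. The C8-C3 triple bond of the alkyne is drawn as a double bond in the product, and the S2-O4 bond goes from single to double. O4 and the methyl group stay on S2, which is now the sulfur of a sulfoxide. In each product C3 bears S2, and C8 bears the former H4 and the carbon with the two methyl groups. As drawn, S2 and that carbon stand on opposite sides of the double bond.

Both kinds of energy are computed on one set of geometries, optimised at B3LYP-D3(BJ)/def2-SVP, with the harmonic frequencies from there; at 1.0 kcal/mol or less a gap counts as too close to call; the zero of both barriers is the separated molecules; every barrier below is computed at B3LYP-D3(BJ)/def2-SVP in the gas phase; the free energies are for 298.15 K, each molecule taken as an ideal gas at 1 atm; the free energy, unlike the electronic energy, counts that two separate molecules give up free motion to reach one saddle point.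

The barriers in electronic energy are 8.5 kcal/mol for the 3-chlorophenyl member and 5.4 kcal/mol for the nitro member: the nitro member has the lower barrier, by 3.1 kcal/mol.

In free energy one finds a barrier of 19.4 kcal/mol for the 3-chlorophenyl member and of 16.9 kcal/mol for the nitro member, a gap of 2.5 kcal/mol with the nitro member as the lower.

The barriers move by +10.9 kcal/mol for the 3-chlorophenyl member and by +11.5 kcal/mol for the nitro member between electronic energy and free energy; the gap, the nitro member's barrier less the 3-chlorophenyl member's, goes from -3.1 kcal/mol to -2.5 kcal/mol: a move of 0.6 kcal/mol.

Across 274 counted pairs of 197 reactions in this class, the sizes of the moves have these medians: 10.3 kcal/mol for a barrier, 0.3 kcal/mol for a gap; for eight of ten gaps the move is 0.7 kcal/mol or less; counted over the 119 pairs whose gap is called in electronic energy: the same order in free energy in 101, the other order in none, too close to call in 18; this pair is one of those counted.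

Should a further pair of this class come up, take the gap in electronic energy as the estimate of the gap in free energy, usually to within 0.7 kcal/mol; a single barrier is another matter: its median move, 10.3 kcal/mol, is at least twice the gap's, 0.3 kcal/mol; none of these numbers says how accurate the harmonic treatment is.

With 0.6 kcal/mol, the move of this pair's gap lies within the allowance of 0.7 kcal/mol; the order of the two holds, with the nitro member the lower in electronic energy as in free energy.

How often such an estimate holds was counted on some computed cases of the class; for further cases it may hold less often.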